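What can be read off before any energy is asked for? The step as drawn is `C[Si](C)(C)/[CH:3]=[CH:1]/[C:7](=[OH+])[CH:5]=[CH2:2]>>C[Si](C)(C)[C@@H:3]1[CH2:2][CH+:5][C:7](O)=[CH:1]1`. The trimethylsilyl group sits on C3, at one end of the C1-C3 double bond. C1 is joined to C7, the carbon that carries the protonated oxygen. On its other side C7 is joined to C5, and the double bond from C5 runs to the methylene end C2. The cation thus holds two carbon-carbon double bonds, one on each side of C7.

As drawn, from left to right, this step is a Nazarov cyclisation.

What must change to reach the product? The new bond C2-C3 forms, and a five-membered ring closes through C1, C2, C3, C5 and C7. C2-C5 drops to a single bond, C1-C3 drops to a single bond, and C1-C7 rises to a double bond. In the product the trimethylsilyl group is still on C3, C7 carries a hydroxy group, and the formal charge stands on C5.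

How high is the saddle point between these two structures, and how much does that number depend on the level used? A sceptic asks first where the structures come from. The saddle point and the minima on both sides were optimised at B3LYP-D3(BJ)/def2-SVP, and every other level here is a single point on those geometries. For the energies that come, the level is B3LYP-D3(BJ)/def2-SVP in the gas phase and the energies are given in electronic energy, unless something else is named; a barrier is counted from the reactant at its lowest located minimum.

What does a change of level do to the barrier? Start with a level that keeps the basis set of the geometry. In electronic energy in the gas phase, the change from B3LYP-D3(BJ)/def2-SVP to PBE0-D3(BJ)/def2-SVP//B3LYP-D3(BJ)/def2-SVP lowers the barrier, counted from the reactant at its lowest located minimum, by 3.3 kcal/mol. Now the basis set changes as well. In electronic energy in the gas phase, the change from B3LYP-D3(BJ)/def2-SVP to PBE0-D3(BJ)/def2-TZVP//B3LYP-D3(BJ)/def2-SVP lowers the barrier, counted from the reactant at its lowest located minimum, by 4.2 kcal/mol. Two further levels remain to be checked, each with a method of its own. In electronic energy in the gas phase, the change from B3LYP-D3(BJ)/def2-SVP to ωB97M-V/def2-TZVP//B3LYP-D3(BJ)/def2-SVP lowers the barrier, counted from the reactant at its lowest located minimum, by 1.8 kcal/mol. In electronic energy in the gas phase, the change from B3LYP-D3(BJ)/def2-SVP to ωB97X-D/def2-TZVP//B3LYP-D3(BJ)/def2-SVP lowers the barrier, counted from the reactant at its lowest located minimum, by 1.3 kcal/mol.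

Those are differences, and the barriers themselves are still open. What are they, taken in the same order? With the saddle point and the minima on both sides kept as optimised at B3LYP-D3(BJ)/def2-SVP, the barrier in electronic energy above the reactant at its lowest located minimum in the gas phase comes to 21.1 kcal/mol at B3LYP-D3(BJ)/def2-SVP, 17.7 kcal/mol at PBE0-D3(BJ)/def2-SVP, 16.9 kcal/mol at PBE0-D3(BJ)/def2-TZVP, 19.3 kcal/mol at ωB97M-V/def2-TZVP and 19.8 kcal/mol at ωB97X-D/def2-TZVP.

One question is left: where does the product lie relative to the reactant? For the step as a whole the calculation finds a reaction energy of -10.7 kcal/mol in electronic energy between the separate, relaxed molecules of the two sides at B3LYP-D3(BJ)/def2-SVP in the gas phase. Then comes a reaction energy of -17.8 kcal/mol in electronic energy between the separate, relaxed molecules of the two sides at PBE0-D3(BJ)/def2-SVP//B3LYP-D3(BJ)/def2-SVP in the gas phase. Next stands a reaction energy of -17.2 kcal/mol in electronic energy between the separate, relaxed molecules of the two sides at PBE0-D3(BJ)/def2-TZVP//B3LYP-D3(BJ)/def2-SVP in the gas phase. The step also carries a reaction energy of -13.9 kcal/mol in electronic energy between the separate, relaxed molecules of the two sides at ωB97M-V/def2-TZVP//B3LYP-D3(BJ)/def2-SVP in the gas phase. Closing the series is a reaction energy of -14.0 kcal/mol in electronic energy between the separate, relaxed molecules of the two sides at ωB97X-D/def2-TZVP//B3LYP-D3(BJ)/def2-SVP in the gas phase.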